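How high is the barrier for this step, and what does its transition state look like?

Let us begin with what the forecaster could see, and what it could not. It saw the structures, the bonds that change, the level and the medium, and it saw no number of the calculation. Here is the reaction as drawn: `CC[N:3]=[N+:4]=[N-:8].Clc1ccc([C:6]#[CH:5])cc1>>CC[n:3]1[n:4][n:8][cH:5][c:6]1-c1ccc(Cl)cc1`. As drawn, from left to right, this step is a 1,3-dipolar cycloaddition of an azide to an alkyne. Partner A is `CC[N:3]=[N+:4]=[N-:8]`, which bears N3, N4 and N8, and partner B is `[CH:5]#[C:6]c1ccc(Cl)cc1`, which bears C5 and C6.

Look at the labels. N3 carries the ethyl group, N4 is the middle nitrogen of the azide chain and N8 is its free end. C6 carries the chlorophenyl group, and C5 is the alkyne carbon that bears hydrogen. Two bonds form, N3-C6 and N8-C5. The product is drawn with a ring of five atoms, and the ethyl group and the chlorophenyl group stand on neighbouring atoms of that ring.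

From here until the calculation enters, everything is expectation. The forecaster reasoned that neither partner was strongly activated. It thought the ethyl group a weak donor and the chlorophenyl group a mildly withdrawing substituent. It assumed no strong push-pull pairing across the two partners. It expected the linear azide to have to bend. It expected an entropic cost as well, for fixing the two fragments into a cycle from their weakly bound complex. The forecaster concluded that the barrier would carry those costs with no electronic help.

The forecaster expected the two new bonds to differ at the transition state. It mistook N8 for the more nucleophilic azide end, which is in fact the substituted nitrogen N3, and it noted that C5 was the terminal alkyne carbon. It concluded that N8-C5 would be the shorter bond and N3-C6 the longer one, with the ethyl and aryl groups meeting at that end. The forecaster judged that both distances would stay clear of their final values and that the azide would be only partly bent. It expected a central transition state, neither notably early nor late.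

Now to the calculation. What follows is free energy (low modes after Grimme, 1 M) at ωB97M-V/def2-TZVP on geometries from B3LYP-D3(BJ)/def2-SVP in the gas phase, with each barrier counted from the complex of the two partners, wherever nothing else is named. Along the path the bonds change in one stage, and the transition state has a single imaginary frequency of 448i cm-1. One energy to keep in view is a barrier of 12.7 kcal/mol at B3LYP-D3(BJ)/def2-SVP in the gas phase, in electronic energy, above the separated molecules. The climb you asked about comes out as a barrier of 24.5 kcal/mol at ωB97M-V/def2-TZVP//B3LYP-D3(BJ)/def2-SVP in the gas phase, in free energy (low modes after Grimme, 1 M), above the complex of the two partners. The blind forecast of 28.0 kcal/mol for the barrier in free energy (low modes after Grimme, 1 M) above the complex of the two partners at ωB97M-V/def2-TZVP//B3LYP-D3(BJ)/def2-SVP in the gas phase lies 3.5 kcal/mol over the calculated value.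

What does it cost each partner to reach that point? The electronic distortion energy of partner B at B3LYP-D3(BJ)/def2-SVP in the gas phase, 8.5 kcal/mol, is smaller than that of partner A, 18.8 kcal/mol. Against those costs stands an electronic interaction energy of -14.5 kcal/mol between the two distorted partners at the transition state at B3LYP-D3(BJ)/def2-SVP in the gas phase. Across the whole step the calculation finds a reaction energy of -63.1 kcal/mol at ωB97M-V/def2-TZVP//B3LYP-D3(BJ)/def2-SVP in the gas phase, in free energy (low modes after Grimme, 1 M), between the minima at the two ends of the path.

Now the geometry. At the transition state the reacting atoms form a ring of five atoms. The optimised structure has N3-C6 at 2.23 Å at the transition state, and the forecast of 2.35 Å for N3-C6 is 0.12 Å longer than the calculated value and counts as a hit. The other new bond appears as N8-C5 at 2.13 Å, and the forecast of 2.15 Å for N8-C5 is 0.02 Å longer than the calculated value and counts as a hit. For scale, the finished ring has N3-C6 at 1.37 Å at the product end of the path and N8-C5 at 1.36 Å.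

How far have the bonds come? By bond order is meant the Wiberg bond order in the IAO basis, by charge the IAO charge, at B3LYP-D3(BJ)/def2-SVP. The new bonds carry a bond order of 0.25 for N3-C6 at the transition state and a bond order of 0.33 for N8-C5. The bonds inherited from the partners show a bond order of 1.47 for N3-N4, a bond order of 2.11 for N4-N8 and a bond order of 2.49 for C6-C5. N3-C6 has covered 20% of the way to its product bond order, and N8-C5 has covered 24% of the way to its product bond order. On average the two forming bonds stand at 22% of their change in bond order. The blind forecast that the transition state would be central does not hold: this is an early transition state.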